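What sits on the reacting atoms? Take the ethyl member as the model, drawn in full as `CC[N:9]=[N+:2]=[N-:7].C[C:1]#[C:3]c1ncco1>>CC[n:9]1[n:2][n:7][c:3](-c2ncco2)[c:1]1C`. The azide `CC[N:9]=[N+:2]=[N-:7]` is a chain of three nitrogens, N9, N2 and N7, with a formal positive charge on N2 and a formal negative charge on N7. The ethyl group stands on N9. The alkyne `C[C:1]#[C:3]c1ncco1` is the same in all four members. Its carbons C1 and C3 are joined by a triple bond, C1 bears a methyl group, and C3 bears an oxazole ring through the ring carbon that lies between its nitrogen and its oxygen.

Which bonds change? As drawn, two bonds form in every member: N9-C1 and N7-C3. In the product, N9, N2, N7, C3 and C1 make up a ring of five atoms, and the oxazole ring is untouched. The varied group and the methyl group end up on neighbouring ring atoms, N9 and C1. At the transition state the reacting atoms form a ring of five atoms in all four members.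

What differs from member to member? Only the group on N9, right at one of the forming bonds. The other azides are `COC[N:9]=[N+:2]=[N-:7]`, `C=CC[N:9]=[N+:2]=[N-:7]` and `CC(C)[N:9]=[N+:2]=[N-:7]`. Three members put a methylene group on N9: in ethyl it bears a methyl group, in methoxymethyl an oxygen, and in allyl a carbon-carbon double bond. The isopropyl member stands apart as drawn, with N9 bonded to a carbon that bears two methyl groups.

What would one guess from these drawings alone? The forecaster reasoned that the oxazole ring would pull electron density out of the alkyne, and it expected groups that enrich the azide to lower the barrier. The forecaster judged that ethyl would set the baseline. Allyl should come above ethyl because its double bond should withdraw slightly by induction. Methoxymethyl should come above allyl because its oxygen should pull harder on the azide and should bind the complex more tightly. Isopropyl should have the highest barrier because its branched carbon would have to sit next to the methyl group on C1 as N9-C1 forms. The forecaster expected that cost to outweigh any electronic difference.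

How high are the barriers, then? What follows is electronic energy at ωB97M-V/def2-TZVP on geometries from B3LYP-D3(BJ)/def2-SVP in the gas phase wherever nothing else is named, with each barrier counted from the complex of the two partners. Now the sequence of the four. The blind forecast that the barriers would rise in the order the ethyl member, the allyl member, the methoxymethyl member and the isopropyl member stays open: the calculation does not settle it: in rising order of the barrier in electronic energy above the complex of the two partners at ωB97M-V/def2-TZVP//B3LYP-D3(BJ)/def2-SVP in the gas phase: the allyl member, 23.5 kcal/mol, and the isopropyl member, 24.1 kcal/mol, and the ethyl member, 24.2 kcal/mol, and the methoxymethyl member, 24.5 kcal/mol, about the same. The four barriers span a range of 1.0 kcal/mol between the lowest and the highest value of the barrier in electronic energy above the complex of the two partners at ωB97M-V/def2-TZVP//B3LYP-D3(BJ)/def2-SVP in the gas phase in the series.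

Which other quantity changes from one member to the next? The reaction energy is the one to take up now. In rising order of the reaction energy in electronic energy between the minima at the two ends of the path at ωB97M-V/def2-TZVP//B3LYP-D3(BJ)/def2-SVP in the gas phase: the allyl member, -74.1 kcal/mol, and the ethyl member, -73.7 kcal/mol, and the isopropyl member, -73.2 kcal/mol, about the same; the methoxymethyl member, -70.1 kcal/mol.

How far have the new bonds come at the top of the climb? By bond order is meant the Wiberg bond order in the IAO basis, by charge the IAO charge, at B3LYP-D3(BJ)/def2-SVP. The transition state is early in all four members.

Does one of the two forming bonds run ahead in any member? The two forming distances stand at 2.20 Å for N9-C1 and 2.23 Å for N7-C3 at the transition state of the methoxymethyl member. N9-C1 at the transition state of the ethyl member, 2.19 Å, is shorter than N7-C3, 2.24 Å. N7-C3 at the transition state of the allyl member, 2.24 Å, is longer than N9-C1, 2.18 Å. N9-C1 at the transition state of the isopropyl member, 2.18 Å, is shorter than N7-C3, 2.24 Å. On progress, N9-C1 and N7-C3 are about equally far along at the transition state of the methoxymethyl member, and N9-C1 and N7-C3 are about equally far along at the transition state of the ethyl member. Likewise, N9-C1 and N7-C3 are about equally far along at the transition state of the allyl member, and N9-C1 and N7-C3 are about equally far along at the transition state of the isopropyl member.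

What remains is the charge, beginning at the atom that carries the varied group. In rising order of the charge on N9 at the transition state: the methoxymethyl member, -0.24 e; the allyl member, -0.21 e, and the ethyl member, -0.21 e, and the isopropyl member, -0.21 e, about the same. On the alkyne side the calculation has 0.03 e on C1 at the transition state of the allyl member and -0.12 e on C3. Beside these stand 0.03 e on C1 at the transition state of the methoxymethyl member and -0.11 e on C3.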